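Both sides of this step carry the same bonds, the same rings and the same drawing: `c1[c:6]([Br:1])[c:9]([cH:2]cc1)-[n:5]1[n:4]c(C)c2[c:7]1[CH2:3]C(C)(C)CC2=O`. The energies and geometries rest on a neural network potential named OrbMol v2. We start with a five-membered ring holding two adjacent nitrogens, N4 and N5. A third methyl group sits on the carbon attached to N4, and this ring shares an edge with a six-membered ring that holds a ketone and a carbon bearing two methyl groups. C7 lies on that shared edge and carries the methylene group with H3. N5 carries a brominated benzene ring through C9. The ketone and the two ring methyl groups stand away from N5-C9, and we set them aside. The part that moves is N5-C9. The motion is a rotation around the bond that joins two aromatic rings, through the flat form. Of the four atoms beside the axis, N4 is bare, C7 belongs to a fused ring, C2 bears a hydrogen and C6 bears a bromine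

The drawing leaves us several questions. Which of the two ways through does the calculation take? How near do the passing atoms come? Does N5-C9 stretch on the way, and what does the climb cost?

We now follow the benzene ring around its axis, writing the three points on the board in order. The twist about N5-C9 is about 75° at the start, 6° at the transition state and about 70° at the end. At the transition state C7 faces C2 and N4 faces C6. The dihedral angle C7-N5-C9-C6 measures 171° at the transition state. Where C7 passes C2, H3···H2 closes to 1.82 Å in the transition state. Where N4 passes C6, N4···Br1 closes to 2.91 Å at the saddle. N5-C9 is 1.42 Å at the start, 1.43 Å at the transition state and 1.42 Å at the end. The angle N5-C9-C2 keeps the value 119° from start to end. The potential was built to copy ωB97M-V in def2-TZVPD. With the shapes on the board, we turn to the energies. The measure is gas-phase electronic energy, from the first minimum, unless said otherwise. Along the path we read a climb of 13.3 kcal/mol in electronic energy to the saddle point. The barrier comes from one initial conformer. On the free-energy scale we write down 14.2 kcal/mol as the free energy of activation at 298 K (low modes treated after Grimme). End minus start comes to 0.2 kcal/mol in electronic energy, and the two count as level. The free energy of the step at 298 K comes to 0.1 kcal/mol. The passage with C7 facing C6 was not computed.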